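What does the calculation give for the barrier of the step `O=[CH:9][NH:8]C[C:6](=O)[OH:7]>>O=[C:6]1C[NH:8]1.O=[CH:9][OH:7]`, and what is to be allowed for on a next step of its kind? In this step a carbon-nitrogen bond forms, a carbon-oxygen bond forms, a carbon-nitrogen bond breaks and a carbon-oxygen bond breaks; the steps of its class, steps that start from one molecule, taken from two public data sets and computed anew, all share this pattern of bonds between the same elements. Membership goes by the changing bonds and by which of them share an atom, not by what else the molecule bears; the largest member has 10 non-hydrogen atoms.

Four bonds change: N8-C6 forms, C9-O7 forms, C6-O7 breaks and N8-C9 breaks. The reactant `O=[CH:9][NH:8]C[C:6](=O)[OH:7]` is one molecule, a carboxylic acid with a formamide nitrogen on the methylene carbon next to its carboxyl carbon. C6 is that carboxyl carbon; it bears a doubly bonded oxygen, the hydroxyl oxygen O7 and the methylene carbon. O7 bears one hydrogen. N8 is the amide nitrogen; it bears one hydrogen, the methylene carbon and the formyl carbon C9. C9 bears a doubly bonded oxygen and one hydrogen. At the saddle point N8, C6, O7 and C9 form a ring of four atoms. C6 and N8 are linked through the methylene carbon alone, so the new N8-C6 bond closes a ring of three atoms in the lactam `O=[C:6]1C[NH:8]1`, where C6 bears N8 in place of O7. In formic acid `O=[CH:9][OH:7]`, C9 bears O7 in place of N8, as a new hydroxyl group.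

Electronic energies in the gas phase, barriers from the minimum at the reactant end of the path; both levels on geometries from B3LYP-D3(BJ)/def2-SVP. This step's barrier is 93.3 kcal/mol at B3LYP-D3(BJ)/def2-SVP and 92.8 kcal/mol at ωB97M-V/def2-TZVP: it moves by -0.5 kcal/mol. Eight of ten of the 107 steps of its class computed alike show a move between -1.9 kcal/mol and +6.9 kcal/mol, with a median of +1.4 kcal/mol: this step lies inside that span. Here the allowance outweighs the class's median move, +1.4 kcal/mol; the barrier at ωB97M-V/def2-TZVP of a next step computed alike is estimated by its barrier at B3LYP-D3(BJ)/def2-SVP with the class's median added, give or take 5.5 kcal/mol: in the class itself that held for eight of ten or more of the steps. With nothing added this step's barriers at B3LYP-D3(BJ)/def2-SVP and at ωB97M-V/def2-TZVP lie 0.5 kcal/mol apart; with the median added the sum reads 94.7 kcal/mol and misses by 1.9 kcal/mol: within the allowance; for this one step adding the median widens the miss. This step is itself among the 107 steps counted.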